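What can be read off the drawing before anything is assumed? In `CCC(=O)C[c:2]1[n:9][n:4][n:5](C)[n:7]1` the ring runs C2, N9, N4, N5, N7 and back to C2, five atoms in all. C2 carries a methylene group joined to a ketone carbonyl, N5 carries a methyl group, and N9, N4 and N7 carry no substituent. The step as drawn is `CCC(=O)C[c:2]1[n:9][n:4][n:5](C)[n:7]1>>CCC(=O)C[C:2]#[N+:7][N-:5]C.[N:9]#[N:4]`. As drawn, from left to right, this step is a loss of dinitrogen from a 2,5-disubstituted tetrazole to a nitrile imine. Two bonds break, C2-N9 and N5-N4. N9 and N4 depart as `N#N`, and C2, N7 and N5 remain as the chain of `CCC(=O)CC#[N+][N-]C`.

What could one say with no calculation at hand? The forecaster reasoned that the transition state would give up the stabilisation of the ring before the triple bond of the departing nitrogen was formed. It judged that the methylene would insulate the ketone from the ring. It reasoned that no group would strongly speed or slow the step. The barrier should then sit near that of a parent methyl tetrazole. For the overall step the forecaster argued that the loss of the ring and the energy of the dipole should outweigh the stability of dinitrogen. On electronic energy the step was expected to be uphill.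

Any number needs its terms stated. What follows is electronic energy at ωB97M-V/def2-TZVP on geometries from B3LYP-D3(BJ)/def2-SVP in the gas phase wherever nothing else is named, with each barrier counted from the reactant at its lowest located minimum.

How high is the saddle point, then? The calculation finds a 51.5 kcal/mol barrier in electronic energy above the reactant at its lowest located minimum at ωB97M-V/def2-TZVP//B3LYP-D3(BJ)/def2-SVP in the gas phase. The blind forecast of 47.0 kcal/mol for the barrier in electronic energy above the reactant at its lowest located minimum at ωB97M-V/def2-TZVP//B3LYP-D3(BJ)/def2-SVP in the gas phase was 4.5 kcal/mol too low.

But which barrier is meant? With zero-point energy included, the figure is a 47.7 kcal/mol barrier in electronic energy with zero-point energy above the reactant at its lowest located minimum at ωB97M-V/def2-TZVP//B3LYP-D3(BJ)/def2-SVP in the gas phase. Enthalpy brings a 48.3 kcal/mol barrier in enthalpy above the reactant at its lowest located minimum at ωB97M-V/def2-TZVP//B3LYP-D3(BJ)/def2-SVP in the gas phase. The free energy of activation is the difference in free energy between the transition state and the reactant in a stated standard state. The harmonic treatment yields a 47.2 kcal/mol barrier in free energy (harmonic, 1 atm) above the reactant at its lowest located minimum at ωB97M-V/def2-TZVP//B3LYP-D3(BJ)/def2-SVP in the gas phase.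

Two choices inside that quantity still need checking. Treating the low modes differently gives a 47.2 kcal/mol barrier in free energy (low modes after Grimme, 1 atm) above the reactant at its lowest located minimum at ωB97M-V/def2-TZVP//B3LYP-D3(BJ)/def2-SVP in the gas phase. Changing the standard state alone gives a 47.2 kcal/mol barrier in free energy (harmonic, 1 M) above the reactant at its lowest located minimum at ωB97M-V/def2-TZVP//B3LYP-D3(BJ)/def2-SVP in the gas phase. Applying both changes gives a 47.2 kcal/mol barrier in free energy (low modes after Grimme, 1 M) above the reactant at its lowest located minimum at ωB97M-V/def2-TZVP//B3LYP-D3(BJ)/def2-SVP in the gas phase.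

From which point is the climb counted? The minimum at the reactant end of the path is a starting point of its own, and from there the calculation has a 51.5 kcal/mol barrier in electronic energy above the minimum at the reactant end of the path at ωB97M-V/def2-TZVP//B3LYP-D3(BJ)/def2-SVP in the gas phase.

Where does the step lead? The geometry method has a reaction energy in electronic energy between the minima at the two ends of the path at B3LYP-D3(BJ)/def2-SVP in the gas phase that comes to 24.5 kcal/mol. The path has a reaction energy in electronic energy between the minima at the two ends of the path at ωB97M-V/def2-TZVP//B3LYP-D3(BJ)/def2-SVP in the gas phase that comes to 26.4 kcal/mol. The products have a reaction energy in electronic energy between the separate, relaxed molecules of the two sides at ωB97M-V/def2-TZVP//B3LYP-D3(BJ)/def2-SVP in the gas phase that comes to 28.4 kcal/mol. The blind forecast of 22.0 kcal/mol for the reaction energy in electronic energy between the separate, relaxed molecules of the two sides at ωB97M-V/def2-TZVP//B3LYP-D3(BJ)/def2-SVP in the gas phase was 6.4 kcal/mol too low.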